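`N/[N:3]=[N:2]/[CH:4]=[CH2:6].O=[CH2:1]`

Six reacting atoms make up the ring at the saddle point: C1, H1, C6, C4, N2 and N3. The two molecules coming in are `[CH2:6]=[CH:4]/[N:2]=[N:3]/N` and `[CH2:1]=O`. In the ring, C1-H1 breaks and C6-H1 forms, which carries H1 from the carbon of `[CH2:1]=O` to the methylene end of `[CH2:6]=[CH:4]/[N:2]=[N:3]/N`. N3, the nitrogen that carries the amino group, picks up C1, and N3-C1 forms. Along the chain between them, N3-N2 drops to a single bond, C4-N2 rises to a double bond and C6-C4 drops to a single bond. So two bonds form, one breaks and three change order in the same step. The product is `[CH3:6]/[CH:4]=[N:2]\[N:3](N)[CH:1]=O`, with a methyl group on C4 and a formyl group on N3.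

The saddle point and the minima on both sides were optimised at B3LYP-D3(BJ)/def2-SVP, and each other level here is a single point on those structures. What does this step cost, and how far does the number differ from level to level? The level is B3LYP-D3(BJ)/def2-SVP in the gas phase and the energies are given in electronic energy, unless something else is named; a barrier is counted from the separated molecules. The optimised structures give a barrier of 28.4 kcal/mol in electronic energy above the separated molecules at B3LYP-D3(BJ)/def2-SVP in the gas phase.

Now a second level, as a single point on those geometries: how high is the step there? The calculation gives a barrier of 37.6 kcal/mol in electronic energy above the separated molecules at M06-2X/def2-TZVP//B3LYP-D3(BJ)/def2-SVP in the gas phase. How large is the shift from the level of the optimisation? Set against B3LYP-D3(BJ)/def2-SVP, M06-2X/def2-TZVP//B3LYP-D3(BJ)/def2-SVP raises the barrier, counted from the separated molecules, by 9.1 kcal/mol, both in electronic energy in the gas phase.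

A third level comes next, again on the same geometries. Here the step has a barrier of 38.4 kcal/mol in electronic energy above the separated molecules at ωB97M-V/def2-TZVP//B3LYP-D3(BJ)/def2-SVP in the gas phase. And the shift for this one? Set against B3LYP-D3(BJ)/def2-SVP, ωB97M-V/def2-TZVP//B3LYP-D3(BJ)/def2-SVP raises the barrier, counted from the separated molecules, by 10.0 kcal/mol, both in electronic energy in the gas phase.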